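Start with the groups on the reacting atoms in the drawing: `C[N+:2](=[CH2:3])[N-:7]C(=O)C(F)(F)F.CO/[CH:8]=[CH:5]/C>>CO[C@H:8]1[CH2:3][N:2](C)[N:7](C(=O)C(F)(F)F)[C@@H:5]1C`. The step drawn here, read from left to right, is a 1,3-dipolar cycloaddition of an azomethine imine to an alkene. In the azomethine imine, C3 is a methylene end, double-bonded to N2. N2 carries a methyl group and the formal positive charge. N7, bonded to N2, carries the formal negative charge and a trifluoroacetyl group, attached through its carbonyl carbon. The alkene is drawn trans: C8 bears a methoxy group and one hydrogen, and C5 bears a methyl group and one hydrogen. Two bonds form. C3-C8 forms between the methylene end and the carbon with the methoxy group, and N7-C5 forms between the acylated nitrogen and the carbon with the methyl group. C3-N2 drops to a single bond, and C8-C5 drops to a single bond. Both formal charges are gone in the product, where N2 is a neutral nitrogen with three single bonds. The product holds a saturated five-membered ring of three carbons and two neighbouring nitrogens. C8 and C5 are stereocentres in the product, and the drawing gives a configuration for each. The transition state of this step is endo, with the methyl group on C5 as the reference group. A barrier is counted from the separated molecules; every barrier here is an electronic energy at B3LYP-D3(BJ)/def2-SVP; every structure stays as optimised in the gas phase; a solvent model changes the energy alone. For this step a barrier of 9.9 kcal/mol in the gas phase stands beside one of 13.5 kcal/mol in a conductor-like polarizable continuum model of acetonitrile, a shift of +3.6 kcal/mol with the change of medium. Looking at all 221 counted steps of this class, the shift of the barrier has +3.0 kcal/mol as its median and +1.4 kcal/mol to +5.1 kcal/mol as the span of eight in ten; this step is one of the counted; it lies within that span. Turning to a further step of this class, the barrier in the conductor-like model of acetonitrile is estimated as the one in the gas phase plus 3.0 kcal/mol; the margin on that is 2.1 kcal/mol (so far does the span reach from its median); the margin is on the shift alone, not on how true the continuum model is; more than half of the median shift is margin here (2.1 kcal/mol of 3.0 kcal/mol): the direction carries to a further step, the size much less so. This step's barrier by the rule is 9.9 kcal/mol plus 3.0 kcal/mol, which is 12.9 kcal/mol; the calculation in the conductor-like model of acetonitrile gives 13.5 kcal/mol, so that 0.6 kcal/mol lies between the two, inside the margin; the barrier in the gas phase, left as it is, lies 3.6 kcal/mol from the value computed in the conductor-like model of acetonitrile. This step's gas-phase barrier is better taken from ωB97M-V/def2-TZVP, which on the same geometries gives 17.3 kcal/mol.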